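Two bonds have to be made in `C=C[C:1]#[N+:5][O-:6].CS(=O)(=O)[C:4]#[N:3]>>C=C[c:1]1[n:5][o:6][c:4](S(C)(=O)=O)[n:3]1`, C1-N3 and O6-C4. Follow the labels round and you see what they close: C1, N5, O6, C4 and N3 end up in one ring of five atoms. C1, N5 and O6 come from `C=CC#[N+][O-]`, while C4 and N3 are the cyano group of the partner.

Now the one change. The partner in that drawing is `CS(=O)(=O)[C:4]#[N:3]`, and the second reaction uses `COc1ccc(S(=O)(=O)[C:4]#[N:3])cc1` with the same `C=CC#[N+][O-]`. What differs? The sulfur atom carries a methyl group in one member and a 4-methoxyphenyl group in the other. Where does that group stand relative to the reacting atoms? The sulfur is bonded to C4, an atom that gains a bond, and the varied group is attached to the sulfur. So the change sits on the atom next to C4, and none of the five ring atoms carries it directly.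

That leaves you three questions. Does the barrier respond? At the transition state, how do the two new bonds stand in each member? And where does each step end?

Start with the barrier. What follows is electronic energy at ωB97M-V/def2-TZVP on geometries from B3LYP-D3(BJ)/def2-SVP in the gas phase, with each barrier counted from the separated molecules, wherever nothing else is named. Set the two partners side by side, and from the 4-methoxyphenyl member to the methyl member the barrier in electronic energy above the separated molecules at ωB97M-V/def2-TZVP//B3LYP-D3(BJ)/def2-SVP in the gas phase goes down by 1.5 kcal/mol, from 9.6 kcal/mol to 8.1 kcal/mol.

Now go inside each transition state. The bond orders are of Wiberg's kind, in the IAO basis and the charges are IAO charges, at B3LYP-D3(BJ)/def2-SVP. The varied group stands next to C4. The bond to look at is therefore O6-C4, beside its partner C1-N3. How do the two compare in the 4-methoxyphenyl member? At the transition state of the 4-methoxyphenyl member, C1-N3 and O6-C4 are about equally far along. And in the methyl member? At the transition state of the methyl member, C1-N3 and O6-C4 are about equally far along. How close does the saddle point lie to the starting molecules? The transition state is early in both members. What about the overall progress of the new bonds, the charges on the reacting atoms and the evenness of the change? The two members are about the same in the mean share of their change in bond order that the two forming bonds have made, the charge on C1, the charge on O6, the charge on N3, the charge on C4 and the synchronicity, all at the transition state.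

Where does the step end, once the ring is closed? The reaction energy in electronic energy between the separate, relaxed molecules of the two sides at ωB97M-V/def2-TZVP//B3LYP-D3(BJ)/def2-SVP in the gas phase for the 4-methoxyphenyl member, -62.0 kcal/mol, is higher than that for the methyl member, -63.2 kcal/mol.

One last look: take the barriers at the level that supplied the geometries, and put them beside the pair you met earlier. The barrier in electronic energy above the separated molecules at B3LYP-D3(BJ)/def2-SVP in the gas phase for the 4-methoxyphenyl member, 5.4 kcal/mol, is higher than that for the methyl member, 3.7 kcal/mol.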